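`[Cl:7][C:1][Cl:6].CC(C)(c1ccc(Br)cc1)[C:8]#[CH:4]>>CC(C)(c1ccc(Br)cc1)[C:8]1=[CH:4][C:1]1([Cl:7])[Cl:6]`

`[Cl:7][C:1][Cl:6].COc1cccc(C(C)(C)[C:8]#[CH:4])c1>>COc1cccc(C(C)(C)[C:8]2=[CH:4][C:1]2([Cl:7])[Cl:6])c1`

One class holds both reactions shown: taken from left to right as drawn, either one is an addition of a singlet carbene to an alkyne (a cyclopropene forms).

A single group separates the two reactions: the aryl ring of the 4-bromophenyl member bears bromine para to the ring's point of attachment, and that of the 3-methoxyphenyl member bears a methoxy group meta to that point. On the left-hand side of each reaction stand two separate molecules. One is the same in both members: a carbene whose carbon, C1, bears the chlorine atoms Cl6 and Cl7. The other is a terminal alkyne: C4 carries a hydrogen, and C8 is bonded to a carbon that bears two methyl groups and the aryl ring. On the right-hand side of each stands one molecule, a cyclopropene with a three-membered ring. C1, C4 and C8 are its ring atoms. Two bonds are new in both members, C1-C4 and C1-C8. C4-C8 is a triple bond on the left-hand side and a double bond on the right-hand side. No bond is gone as drawn. On both sides of each reaction, the changed group stands on the aryl ring, on no atom whose bonds change and on no neighbour of one: the carbon with the two methyl groups lies between C8 and the ring.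

Two reaction energies within 1.0 kcal/mol of each other are too close to call; otherwise the more negative one is named as the lower; in the solvent model no structure is relaxed again: reactants and products stand as optimised in the gas phase; the reaction energies compared are electronic ones, from the single level B3LYP-D3(BJ)/def2-SVP; one definition serves both members: right-hand side less left-hand side, taken between the separate, relaxed molecules of the two sides. Taken in the gas phase, the reaction energy is -74.1 kcal/mol in the 4-bromophenyl member's case and -75.9 kcal/mol in the 3-methoxyphenyl member's; the 3-methoxyphenyl member's reaction energy is the lower of the two, by 1.8 kcal/mol. For the reaction energy in a conductor-like polarizable continuum model of toluene the calculation returns -74.0 kcal/mol for the 4-bromophenyl member and -75.1 kcal/mol for the 3-methoxyphenyl member: the 3-methoxyphenyl member is lower in reaction energy by 1.1 kcal/mol. The difference, the 3-methoxyphenyl member's reaction energy less the 4-bromophenyl member's, is what a formal exchange would cost or give: the 3-methoxyphenyl member's reaction forwards together with the 4-bromophenyl member's backwards. The 4-bromophenyl member's reaction energy shifts by +0.1 kcal/mol between the gas phase and the conductor-like model of toluene; the 3-methoxyphenyl member's shifts by +0.8 kcal/mol: the difference goes from -1.8 kcal/mol to -1.1 kcal/mol, a change of 0.7 kcal/mol. For this class the count runs over 177 pairs, which draw on 135 reactions: a reaction energy shifts by 0.3 kcal/mol in the median, a difference by 0.2 kcal/mol (sizes only); eight in ten differences change by 0.4 kcal/mol at most; 79 pairs can be ranked in the gas phase, and in the conductor-like model of toluene the ranking is unchanged in 72, reversed in none and lost, as too close, in 7; this pair is part of that count. In the case of one more pair from this class, estimate the difference in the conductor-like model of toluene by the one in the gas phase; eight times out of ten the two lie within 0.4 kcal/mol; the lower member stays the lower in 72 of 79 pairs that can be ranked; one reaction energy alone shifts by 0.3 kcal/mol in the median, more than the 0.2 kcal/mol of a difference but short of double; what is measured is the change of medium, not the error of the continuum model. Held against that rule, this pair's difference changes by 0.7 kcal/mol, outside the rule's 0.4 kcal/mol; and the 3-methoxyphenyl member keeps the lower reaction energy from the gas phase to the conductor-like model of toluene.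

How often such an estimate holds was counted on some computed cases of the class; for further cases it may hold less often.

B3LYP-D3(BJ)/def2-SVP puts the gas-phase reaction energies too low: on the same geometries ωB97M-V/def2-TZVP gives -67.9 kcal/mol for the 4-bromophenyl member and -69.0 kcal/mol for the 3-methoxyphenyl member.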